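The forecaster could see the structures and the bonds that change, and it could see no number of the calculation. What, then, can anyone read from the drawing, and what must wait for a computed answer? The step is drawn as `CC[N+:6](=[CH2:3])[O-:9].CC(C)OC[C:8]#[CH:2]>>CC[N:6]1[CH2:3][CH:2]=[C:8](COC(C)C)[O:9]1`. The step drawn here, read from left to right, is a 1,3-dipolar cycloaddition of a nitrone to an alkyne. Partner A is `[CH2:3]=[N+:6]([O-:9])CC`, which bears C3, N6 and O9, and partner B is `[CH:2]#[C:8]COC(C)C`, which bears C2 and C8.

Start with the atoms. In partner A the chain of three atoms runs from the methylene carbon C3 through N6 to O9, and an ethyl group stands on N6. N6 carries a formal positive charge and O9 a formal negative charge. In partner B the triple bond joins the terminal carbon C2 to C8, and C8 carries the alkoxymethyl group. Two bonds form, C3-C2 and O9-C8. C3-N6 drops to a single bond, C2-C8 drops to a double bond, and the formal charges vanish in the product. The ring that closes has five atoms: N6, C3, C2, C8 and O9.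

The drawing gives no barrier, no distance and no place for the transition state on the path. The forecaster had to guess those. The forecaster reasoned that the alkoxymethyl group would make the alkyne a poor electron acceptor, and that the orbital gap would be fairly large. It reasoned that the linear alkyne would have to bend, and it expected that bending to add to the cost. The forecaster thought that the penalty of joining two molecules would be largely paid in the complex. It guessed a barrier from these costs. It guessed a distance for each forming bond, and it judged that both would stay beyond bonded values. The forecaster concluded that the transition state should sit near the middle of the path.

Three things have to be known now: how the path runs, how far apart the reacting atoms stand at the saddle point, and what the climb costs. Is there any stop on the way from the complex to the ring? The path has a single stage, and its saddle point has a single imaginary frequency of 407i cm-1. How far apart are the reacting atoms there? The optimised structure has C3-C2 at 2.13 Å at the transition state. The forecast of 2.20 Å for C3-C2 turned out 0.07 Å too long, which counts as a hit. At the oxygen end of the ring closure one finds O9-C8 at 2.17 Å; the forecast of 2.32 Å for O9-C8 turned out 0.15 Å too long, which counts as a hit. The yardstick is the finished ring, which has C3-C2 at 1.51 Å at the product end of the path and O9-C8 at 1.36 Å.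

Now the cost, and a sceptic must ask from which zero it is counted. Energies are given in free energy (harmonic, 1 M) at B3LYP-D3(BJ)/def2-TZVP//B3LYP-D3(BJ)/def2-SVP in the gas phase and a barrier is counted from the complex of the two partners, unless something else is named. Does the surrounding medium disturb the climb? The barrier, counted from the separated molecules, rises by 1.5 kcal/mol on the way from the gas phase into the SMD (solvation model based on density) continuum model of toluene, at B3LYP-D3(BJ)/def2-SVP, in electronic energy. Likewise, the barrier, counted from the separated molecules, rises by 2.6 kcal/mol on the way from the gas phase into the SMD (solvation model based on density) continuum model of acetonitrile, at B3LYP-D3(BJ)/def2-SVP, in electronic energy. And how much hangs on the method? With the saddle point and the minima on both sides kept as optimised at B3LYP-D3(BJ)/def2-SVP, the barrier in free energy (harmonic, 1 M) above the complex of the two partners in the gas phase comes to 15.9 kcal/mol at B3LYP-D3(BJ)/def2-SVP, 16.9 kcal/mol at B3LYP/6-31G(d), 14.7 kcal/mol at B3LYP-D3(BJ)/6-31G(d), 20.6 kcal/mol at ωB97X-D/def2-TZVP and 18.3 kcal/mol at B3LYP-D3(BJ)/def2-TZVP. The blind forecast of 22.0 kcal/mol for the barrier in free energy (harmonic, 1 M) above the complex of the two partners at B3LYP-D3(BJ)/def2-TZVP//B3LYP-D3(BJ)/def2-SVP in the gas phase turned out 3.7 kcal/mol too high.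

The other end of the path needs a number too: the step comes with a reaction energy that comes to -32.0 kcal/mol in free energy (harmonic, 1 M) between the minima at the two ends of the path at B3LYP-D3(BJ)/def2-TZVP//B3LYP-D3(BJ)/def2-SVP in the gas phase. What is the climb spent on? Each partner pays a price in distortion, and the electronic distortion energy of partner B at B3LYP-D3(BJ)/def2-SVP in the gas phase, 9.3 kcal/mol, is smaller than that of partner A, 11.6 kcal/mol. Against this stands an electronic interaction energy of -15.0 kcal/mol between the two distorted partners at the transition state at B3LYP-D3(BJ)/def2-SVP in the gas phase.

How far have electrons and bonds moved at the saddle point? By bond order is meant the Wiberg bond order in the IAO basis, by charge the IAO charge, at B3LYP-D3(BJ)/def2-SVP. Between the partners, partner A has given up 0.03 e of charge at the transition state, and partner B has taken up 0.03 e of charge at the transition state. The new links carry a C3-C2 bond order of 0.38 at the transition state and an O9-C8 bond order of 0.28. Beside them stand a C3-N6 bond order of 1.39, a C2-C8 bond order of 2.48 and an N6-O9 bond order of 1.24. In the motion across the saddle, C3-C2 makes up 69% of the stretching of the two forming bonds in the imaginary mode, and O9-C8 makes up 31% of the stretching of the two forming bonds in the imaginary mode. Set against the whole path, C3-C2 stands at 37% of its change in bond order at the transition state, and O9-C8 stands at 26% of its change in bond order. The two forming bonds have made 31% of their change in bond order on average. The blind forecast that the transition state would be central does not hold: this is an early transition state.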